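Bonds first: in `N#Cc1cccc([CH2:4][OH:3])c1.COC[CH:5]=[O:9]>>N#Cc1cccc([CH:4]=[O:3])c1.COC[CH2:5][OH:9]`, the bonds to make are H4-C5 and H3-O9, and the bonds to break are H4-C4 and O3-H3. I start with the drawing of the two starting materials. C4 is the carbon that carries O3, and it hangs on a benzene ring that also bears a cyano group. C5 is the aldehyde carbon of the partner, double-bonded to O9 and joined to a methylene group that leads on to a methoxy group. So H4 leaves C4 for C5, and H3 leaves O3 for O9. C4-O3 rises to a double bond and C5-O9 drops to a single bond. What comes out is the aldehyde `N#Cc1cccc(C=O)c1` and the alcohol `COCCO`, with the cyano and methoxy groups untouched.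

The step drawn here, read from left to right, is an uncatalysed transfer of two hydrogens from an alcohol to a carbonyl group.

The saddle point of this step and the minima on both sides were optimised at B3LYP-D3(BJ)/def2-SVP. The other two levels, B3LYP/6-31G(d) and PBE0-D3(BJ)/def2-SVP, are single points on those geometries. Anyone who picks a barrier out of a paper has picked it at some level, so I want to see what the choice does to the number for this saddle point. How far does the barrier shift on leaving the geometry's own level? How high does it stand at each level? And how do the two sides of the reaction compare at each?

A word on the counting comes before any number: energies are given in electronic energy at B3LYP-D3(BJ)/def2-SVP in the gas phase and a barrier is counted from the separated molecules, unless something else is named.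

Take B3LYP/6-31G(d) to begin with: from B3LYP-D3(BJ)/def2-SVP to B3LYP/6-31G(d)//B3LYP-D3(BJ)/def2-SVP the barrier, counted from the separated molecules, rises by 11.0 kcal/mol; both barriers are in electronic energy in the gas phase. Next comes PBE0-D3(BJ)/def2-SVP: from B3LYP-D3(BJ)/def2-SVP to PBE0-D3(BJ)/def2-SVP//B3LYP-D3(BJ)/def2-SVP the barrier, counted from the separated molecules, falls by 1.8 kcal/mol; both barriers are in electronic energy in the gas phase.

Now the heights themselves, in the same order. The calculation starts us at a barrier of 12.7 kcal/mol above the separated molecules, in electronic energy at B3LYP-D3(BJ)/def2-SVP in the gas phase. For the same saddle point, the next figure is a barrier of 23.7 kcal/mol above the separated molecules, in electronic energy at B3LYP/6-31G(d)//B3LYP-D3(BJ)/def2-SVP in the gas phase. The third figure for this step is a barrier of 10.9 kcal/mol above the separated molecules, in electronic energy at PBE0-D3(BJ)/def2-SVP//B3LYP-D3(BJ)/def2-SVP in the gas phase.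

That leaves the two ends of the reaction, the alcohol and aldehyde on the left against the aldehyde and alcohol on the right. The computed result starts with a reaction energy that comes to -6.9 kcal/mol between the separate, relaxed molecules of the two sides, in electronic energy at B3LYP-D3(BJ)/def2-SVP in the gas phase. Beside it stands a reaction energy that comes to -8.0 kcal/mol between the separate, relaxed molecules of the two sides, in electronic energy at B3LYP/6-31G(d)//B3LYP-D3(BJ)/def2-SVP in the gas phase. The third entry for these two sides is a reaction energy that comes to -6.5 kcal/mol between the separate, relaxed molecules of the two sides, in electronic energy at PBE0-D3(BJ)/def2-SVP//B3LYP-D3(BJ)/def2-SVP in the gas phase. Outside that comparison, ωB97M-V/def2-TZVP, which benchmarks usually find more accurate, gives this step a barrier of 22.3 kcal/mol on the same geometries.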